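The isobutyl member: `CC(C)C[C:2]1=[CH:4][O:5][C:8]1(C)C>>CC(C)C[C:2]([CH:4]=[O:5])=[C:8](C)C`. The propanoyl member: `CCC(=O)[C:2]1=[CH:4][O:5][C:8]1(C)C>>CCC(=O)[C:2]([CH:4]=[O:5])=[C:8](C)C`.

The two reactions shown share their class: either one, taken from left to right as drawn, is a four-electron ring opening of a 2H-oxete.

One group is all that separates the two: on C2 the isobutyl member carries an isobutyl group, the propanoyl member a propanoyl group. Each left-hand side is a four-membered ring with one oxygen in it and one carbon-carbon double bond. In ring order the atoms are C2, C4, O5 and C8, and the double bond lies between C2 and C4. Each right-hand side is an open chain: an aldehyde, C4 with its oxygen O5, attached to C2, and C2 joined by a double bond to C8. For both members, O5-C8 breaks and the ring is gone. O5-C4 rises to a double bond, the carbonyl of the aldehyde. C2-C8 rises to a double bond. C4-C2 drops to a single bond. The changed group is on C2 on both sides, so it stands on an atom whose bonds change, next to C4 and C8. The isobutyl group is attached there through its methylene end, the propanoyl group through its carbonyl carbon.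

Lower means more negative or less positive, and a lower member is named only where the two differ by more than 1.0 kcal/mol; a reaction energy is, for both members, the difference between the reactant and the product, each at its lowest located minimum, left-hand side subtracted from right-hand side; neither the kind of energy nor the medium changes: each number is an electronic reaction energy in the gas phase; at neither level is a structure relaxed again: reactants and products stand as optimised at B3LYP-D3(BJ)/def2-SVP. At M06-2X/def2-TZVP, -19.0 kcal/mol is computed as the reaction energy of the isobutyl member, -13.4 kcal/mol as that of the propanoyl member: a difference of 5.6 kcal/mol, and the isobutyl member lies lower. For the reaction energy at ωB97M-V/def2-TZVP the calculation returns -18.5 kcal/mol for the isobutyl member and -12.9 kcal/mol for the propanoyl member; the two differ by 5.6 kcal/mol, with the isobutyl member the lower. The propanoyl member's reaction energy less the isobutyl member's equals the energy of an exchange on paper, in which the propanoyl member's reaction runs forwards and the isobutyl member's backwards. The isobutyl member's reaction energy shifts by +0.5 kcal/mol between M06-2X/def2-TZVP and ωB97M-V/def2-TZVP; the propanoyl member's shifts by +0.5 kcal/mol: the difference stays at +5.6 kcal/mol, the same to the tenth. From 264 reactions of this class 368 pairs were formed and counted: the median sizes are 0.3 kcal/mol for the shift of a reaction energy and 0.4 kcal/mol for the change of a difference; in eight pairs out of ten the change stays at 0.8 kcal/mol or less; for the 296 pairs that can be ranked at M06-2X/def2-TZVP, the ranking at ωB97M-V/def2-TZVP is the same in 280, reversed in none and too close to call in 16; this pair is part of that count. In the case of one more pair from this class, take the difference as it stands at M06-2X/def2-TZVP and use that value at ωB97M-V/def2-TZVP: eight pairs out of ten stay within 0.8 kcal/mol; of the 296 ranked pairs the ranking survives in 280; in this class one reaction energy alone shifts no more than a difference changes: 0.3 kcal/mol against 0.4 kcal/mol in the median; what is measured is the change of level, not the error of either level. In this pair the difference is the same to the tenth at both settings, within the rule's 0.8 kcal/mol; the ranking is the same both times: the isobutyl member lies lower at M06-2X/def2-TZVP and at ωB97M-V/def2-TZVP.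

How often such an estimate holds was counted on some computed cases of the class; for further cases it may hold less often.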